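`C[C:5]#[N+:3][CH2-:6].FC(F)(F)[C:8]1=[CH:4]CCCC1`

Each alkene in this series is a cyclohexene with one group on a ring carbon of the double bond. That group sits on C8, and the alkene neighbour C4 carries a hydrogen. The other reactant is the same throughout: `C[C:5]#[N+:3][CH2-:6]`, with a methyl group on C5, a positive formal charge on N3 and a negative formal charge on the methylene carbon C6. Drawn for the trifluoromethyl member, the reaction is `C[C:5]#[N+:3][CH2-:6].FC(F)(F)[C:8]1=[CH:4]CCCC1>>C[C:5]1=[N:3][CH2:6][C@H:4]2CCCC[C@@:8]12C(F)(F)F`. In every member C5-C8 forms, C6-C4 forms, C5-N3 drops to a double bond and C8-C4 drops to a single bond. The product holds a new five-membered ring with one carbon-nitrogen double bond, fused to the six-membered ring of the alkene. C8 ends as a quaternary carbon that bears the varied group, and C5 keeps its methyl group.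

The four alkenes differ in that one group: trifluoromethyl in `FC(F)(F)[C:8]1=[CH:4]CCCC1`, difluoromethyl in `FC(F)[C:8]1=[CH:4]CCCC1`, nitro in `O=[N+]([O-])[C:8]1=[CH:4]CCCC1` and cyanomethyl in `N#CC[C:8]1=[CH:4]CCCC1`. Three of these groups put a carbon on C8, and one puts a nitrogen there. In the trifluoromethyl and difluoromethyl members that carbon bears the fluorines, three and two of them. In the cyanomethyl member it is a methylene carbon, and the cyano group stands on that methylene carbon. The nitrogen of the nitro group bears two oxygens and is bonded directly to the alkene carbon. Every group sits on the carbon that bonds to C5, and C4, which bonds to C6, carries none of them.

The forecaster reasoned that the barrier would depend mainly on how strongly the group on C8 would lower the empty orbital of the alkene. It argued that a strong pull toward C8 would leave C4 open to attack by the carbanion carbon C6. The forecaster expected that a stronger acceptor would give a lower barrier. The forecaster expected that the nitro group would give the lowest barrier through its conjugation with the double bond. The forecaster judged that the trifluoromethyl group would come second through its inductive pull. The difluoromethyl group should trail it as a weaker inductive acceptor. The cyanomethyl group should have the highest barrier because only a diluted inductive effect would reach C8 through the saturated carbon.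

For the energies, unless the sentence names something else, read every energy as electronic energy at ωB97M-V/def2-TZVP on geometries from B3LYP-D3(BJ)/def2-SVP in the gas phase and every barrier as measured from the separated molecules. The blind forecast that the barriers would rise in the order the nitro member, the trifluoromethyl member, the difluoromethyl member and the cyanomethyl member holds as far as the calculation tells them apart: in rising order of the barrier in electronic energy above the separated molecules at ωB97M-V/def2-TZVP//B3LYP-D3(BJ)/def2-SVP in the gas phase: the nitro member, 5.6 kcal/mol, and the trifluoromethyl member, 5.9 kcal/mol, about the same; the cyanomethyl member, 7.4 kcal/mol, and the difluoromethyl member, 7.6 kcal/mol, about the same. Across the four members the barriers cover a range of 2.0 kcal/mol between the lowest and the highest value of the barrier in electronic energy above the separated molecules at ωB97M-V/def2-TZVP//B3LYP-D3(BJ)/def2-SVP in the gas phase in the series.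

The reaction energy is the next quantity, one member at a time. The calculation yields a reaction energy for the trifluoromethyl member of -75.7 kcal/mol in electronic energy between the separate, relaxed molecules of the two sides at ωB97M-V/def2-TZVP//B3LYP-D3(BJ)/def2-SVP in the gas phase. Beside it stands a reaction energy for the difluoromethyl member of -75.2 kcal/mol in electronic energy between the separate, relaxed molecules of the two sides at ωB97M-V/def2-TZVP//B3LYP-D3(BJ)/def2-SVP in the gas phase. The nitro group gives a reaction energy for the nitro member of -74.2 kcal/mol in electronic energy between the separate, relaxed molecules of the two sides at ωB97M-V/def2-TZVP//B3LYP-D3(BJ)/def2-SVP in the gas phase. The cyanomethyl group gives a reaction energy for the cyanomethyl member of -75.7 kcal/mol in electronic energy between the separate, relaxed molecules of the two sides at ωB97M-V/def2-TZVP//B3LYP-D3(BJ)/def2-SVP in the gas phase.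

Attention now moves to the forming bonds at the saddle point. The bond orders are of Wiberg's kind, in the IAO basis and the charges are IAO charges, at B3LYP-D3(BJ)/def2-SVP. In the calculation, the transition state is early in all four members. As to distances, in rising order of the length of C5-C8 at the transition state: the cyanomethyl member, 2.36 Å, and the difluoromethyl member, 2.37 Å, and the trifluoromethyl member, 2.39 Å, about the same; the nitro member, 2.54 Å. Each member also has its own pair of distances. C6-C4 at the transition state of the trifluoromethyl member, 2.48 Å, is longer than C5-C8, 2.39 Å, and C6-C4 at the transition state of the difluoromethyl member, 2.50 Å, is longer than C5-C8, 2.37 Å. C6-C4 at the transition state of the cyanomethyl member, 2.45 Å, is longer than C5-C8, 2.36 Å, while C6-C4 at the transition state of the nitro member, 2.48 Å, is shorter than C5-C8, 2.54 Å.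

Turning to bond orders, in rising order of the share of its change in bond order that C5-C8 has made at the transition state: the nitro member, 13%; the trifluoromethyl member, 23%, and the difluoromethyl member, 25%, and the cyanomethyl member, 27%, about the same. C6-C4 stands at 26% of its change in bond order at the transition state of the trifluoromethyl member, and C6-C4 stands at 26% of its change in bond order at the transition state of the difluoromethyl member. C6-C4 stands at 24% of its change in bond order at the transition state of the nitro member, and C6-C4 stands at 28% of its change in bond order at the transition state of the cyanomethyl member. At the transition state of the trifluoromethyl member, C6-C4 and C5-C8 are about equally far along; at the transition state of the difluoromethyl member, C6-C4 and C5-C8 are about equally far along; C6-C4 and C5-C8 are about equally far along at the transition state of the cyanomethyl member.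

Now the charges of the reacting carbons, atom by atom. In rising order of the charge on C5 at the transition state: the cyanomethyl member, 0.06 e, and the difluoromethyl member, 0.07 e, and the trifluoromethyl member, 0.07 e, about the same; the nitro member, 0.10 e. In rising order of the charge on C6 at the transition state: the nitro member, -0.29 e; the difluoromethyl member, -0.26 e, and the trifluoromethyl member, -0.25 e, and the cyanomethyl member, -0.24 e, about the same. In rising order of the charge on C4 at the transition state: the cyanomethyl member, -0.18 e, and the difluoromethyl member, -0.17 e, and the trifluoromethyl member, -0.16 e, about the same; the nitro member, -0.13 e. In rising order of the charge on C8 at the transition state: the trifluoromethyl member, -0.08 e; the difluoromethyl member, -0.05 e; the cyanomethyl member, -0.01 e, and the nitro member, 0.00 e, about the same. Does the charge on C8 go along with the barrier? Among the four members, in two of the three pairs that differ in both, the lower barrier in electronic energy above the separated molecules at ωB97M-V/def2-TZVP//B3LYP-D3(BJ)/def2-SVP in the gas phase goes with the more negative charge on C8 at the transition state, in the other one with the more positive: the two do not go one way together; in one further pair the barrier differs though that charge does not.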